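In `O=[c:7]1[o:6][c:9](-c2ccccc2)[n:1][n:4]1-c1ccncc1>>O=[C:7]=[O:6].c1ccc([C:9]#[N+:1][N-:4]c2ccncc2)cc1` the bonds to break are C9-O6 and N4-C7, and no new bond forms between atoms that were apart. Two other bonds change without breaking: C9-N1 rises to a triple bond and C7-O6 rises to a double bond.

What does the reactant look like? The reactant `O=[c:7]1[o:6][c:9](-c2ccccc2)[n:1][n:4]1-c1ccncc1` is a five-membered ring of C7, O6, C9, N1 and N4. C7 is the carbonyl carbon: it is bonded to O6 and N4 and carries the exocyclic oxygen. C9 stands between O6 and N1 and carries the phenyl group. N4 is bonded to C7 and N1 and carries the pyridyl group, joined through the carbon para to the pyridine nitrogen.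

Where do the two breaking bonds lie in that ring? They flank C7-O6, one on each side of it. Cutting both splits the five ring atoms into a two-atom fragment, C7 with O6, and a three-atom chain of C9, N1 and N4.

What does the two-atom fragment become? C7 keeps O6 and the exocyclic oxygen and has lost its link to N4, so it ends as carbon dioxide, `O=[C:7]=[O:6]`, with both oxygens double-bonded to C7.

And the three-atom chain? It keeps its phenyl group on C9 and its pyridyl group on N4, and the two nitrogens stay bonded to each other. As drawn, `[C:9](#[N+:1][N-:4]c1ccncc1)c1ccccc1` has a triple bond from C9 to N1, a formal positive charge on N1 and a formal negative charge on N4. One ring has become two separate molecules.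

What does it cost to pass from the ring to these two molecules?

Energies are electronic, at B3LYP-D3(BJ)/def2-SVP; the barrier is counted from the minimum at the reactant end of the path; each number in a solvent rests on single points at the gas-phase geometries and is set against the gas phase; 0.5 kcal/mol or less counts as about the same. The calculation gives a barrier of 52.8 kcal/mol in the gas phase. In the conductor-like model acetonitrile lowers the barrier by 3.2 kcal/mol and toluene lowers it by 1.6 kcal/mol. In SMD acetonitrile lowers the barrier by 2.8 kcal/mol and toluene lowers it by 1.3 kcal/mol. For each solvent the two continuum models, the conductor-like one and SMD, give barriers within 0.5 kcal/mol of each other.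

Charges are IAO charges. The labelled atoms are the ring atoms as drawn, with C7 the carbonyl carbon, O6 the ring oxygen, C9 the carbon bearing the phenyl group, N1 the nitrogen next to C9 and N4 the nitrogen bearing the pyridyl group; at them C9-O6 and N4-C7 break, C9-N1 rises to a triple bond and C7-O6 rises to a double bond. The labelled atoms bear about as much charge, whatever its sign, at the transition state as at the reactant end of the path. Of every 100 steps computed alike whose labelled atoms bear about as much charge, signs aside, at the transition state, acetonitrile in the conductor-like model lowers the barrier in 46, leaves it about the same in 36 and raises it in 18: this step is one of the 46 with the lower barrier; in SMD acetonitrile lowers this step's barrier.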